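We start with what the forecaster could see: the structures, the bonds that change, the level and the medium. It could see no number of the calculation. Let us put the step on the board: `COC(=O)[C:6]([CH2:9][CH2:1][C:8](F)=[CH2:3])=[CH2:5]>>COC(=O)[C:6](=[CH2:9])[CH2:5][CH2:3][C:8](F)=[CH2:1]`. The step drawn here, read from left to right, is a Cope rearrangement. The molecules on the two sides of this step are the same, though atoms have changed places: the step is degenerate.

Now we read the drawing slowly. C6 carries the ester group and C8 carries the fluorine. Walking around the reacting atoms, we pass C5, C6, C9, C1, C8 and C3, and then we are back at C5. C3-C5 forms and C1-C9 breaks in the same step. C9-C6 rises to a double bond, C8-C1 rises to a double bond, C3-C8 drops to a single bond and C6-C5 drops to a single bond.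

From here the forecaster reasoned that a step with the same constitution on both sides should cost nothing overall. Such a step should have a symmetric transition state, with the breaking and forming bonds equal in length and a central position. The forecaster expected the ester group to conjugate with the allyl-like system across C5, C6 and C9. That conjugation should lower the barrier somewhat and should favour a looser geometry, with the two allyl halves further apart. The fluorine was thought to add only a small effect of the same sort. The forecaster concluded that both partial bonds would be somewhat longer than in the unsubstituted parent. It also concluded that the barrier would lie somewhat under that of the bare diene. It reasoned its way to a single barrier, a single length for both partial bonds and a central transition state.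

Let us turn to the calculation and take the geometry, item by item. Its saddle point has six reacting atoms that lie roughly as in the chair form of cyclohexane. We begin with the new bond. The path ends with a C3-C5 distance of 1.54 Å at the product end of the path, and the saddle point has a C3-C5 distance of 1.78 Å at the transition state. The forecast of 2.10 Å for C3-C5 was 0.32 Å too long.

Now we look at the bond that goes. The path opens with a C1-C9 distance of 1.54 Å at the reactant end of the path, and the saddle point has a C1-C9 distance of 1.78 Å at the transition state. The forecast of 2.10 Å for C1-C9 was 0.32 Å too long.

Lengths alone tell us only part of the story, so we write the bond orders beside them. For these, charges are IAO charges and bond orders are Wiberg bond orders in the IAO basis, at B3LYP-D3(BJ)/def2-SVP. The saddle point shows a bond order of 0.68 for C3-C5 at the transition state and a bond order of 0.68 for C1-C9. Around the ring we read a bond order of 1.27 for C8-C1, a bond order of 1.25 for C9-C6 and a bond order of 1.28 for C3-C8. The ring closes with a bond order of 1.26 for C6-C5.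

We can also watch the two methylene carbons. The path opens with a charge of -0.36 e on C3 at the reactant end of the path, and the saddle point has a charge of -0.28 e on C3 at the transition state. On the other end, the path opens with a charge of -0.25 e on C1 at the reactant end of the path, and the saddle point has a charge of -0.28 e on C1 at the transition state.

How far has each bond come? C3-C5 has covered 69% of the way to its product bond order, and C1-C9 has covered 30% of the way to its product bond order. On average the two forming and breaking bonds stand at 50% of their change in bond order, and the calculation adds a synchronicity of 0.61 at the transition state. The blind forecast that the transition state would be central holds: this is a central transition state. Along the path C1-C9 lags behind C3-C5, and the path runs in one stage.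

That leaves the energies, and energies are given in electronic energy at ωB97M-V/def2-TZVP//B3LYP-D3(BJ)/def2-SVP in the gas phase and a barrier is counted from the minimum at the reactant end of the path, unless something else is named. We glance at the surroundings briefly. The barrier, counted from the reactant at its lowest located minimum, falls by 2.2 kcal/mol on the way from the gas phase into the SMD (solvation model based on density) continuum model of acetonitrile, at B3LYP-D3(BJ)/def2-SVP, in electronic energy. The barrier, counted from the reactant at its lowest located minimum, falls by 1.7 kcal/mol on the way from the gas phase into the SMD (solvation model based on density) continuum model of toluene, at B3LYP-D3(BJ)/def2-SVP, in electronic energy.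

Now the height of the climb. In the calculation, level after level on the same structures (the saddle point and the minima on both sides, from B3LYP-D3(BJ)/def2-SVP), the barrier in electronic energy above the minimum at the reactant end of the path in the gas phase reads 27.3 kcal/mol at B3LYP-D3(BJ)/def2-SVP, 29.9 kcal/mol at M06-2X/6-311+G(d,p), 29.2 kcal/mol at M06-2X/6-31G(d), 30.9 kcal/mol at ωB97X-D/def2-TZVP and 32.6 kcal/mol at ωB97M-V/def2-TZVP. The blind forecast of 30.0 kcal/mol for the barrier in electronic energy above the minimum at the reactant end of the path at ωB97M-V/def2-TZVP//B3LYP-D3(BJ)/def2-SVP in the gas phase was 2.6 kcal/mol too low.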